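Start with the groups at the reacting atoms, and read them off the step as drawn: `[N-:3]=[N+:4]=[O:7].c1ccc(C[C:5]#[CH:1])nc1>>c1ccc(C[c:5]2[o:7][n:4][n:3][cH:1]2)nc1`. As drawn, from left to right, this step is a 1,3-dipolar cycloaddition of nitrous oxide to an alkyne. Which groups do you find on the alkyne? C1 is its end carbon and carries one hydrogen. C5, its partner in the triple bond, carries a methylene group, and that methylene group ties it to a pyridine ring, at the ring carbon next to the ring nitrogen. What about the other molecule on the left? It is nitrous oxide, a chain of three atoms, N3, N4 and O7, joined by two double bonds, with the negative formal charge on N3 and the positive one on N4. On the right you have one molecule: a five-membered ring of C5, O7, N4, N3 and C1, drawn with no formal charges, and the methylene group with its pyridine ring stands on C5. Which bonds are new? Two bonds form, O7-C5 and N3-C1. And what is gone? Gone are the triple bond between C5 and C1 and the double bonds O7-N4 and N4-N3; each of these atom pairs is now a bond of the ring.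

The energies are electronic, in the gas phase; the two levels differ in how the energy is computed, not in the structures: the geometries are those of B3LYP-D3(BJ)/def2-SVP; by reaction energy is meant the difference between the separate, relaxed molecules of the two sides. From B3LYP-D3(BJ)/def2-SVP to B3LYP-D3(BJ)/def2-TZVP this step's reaction energy goes from -46.1 kcal/mol to -40.3 kcal/mol, a shift of +5.8 kcal/mol. Within the class, over 119 counted steps, shifts run from +5.3 kcal/mol to +6.3 kcal/mol in eight cases of ten, with a median of +5.8 kcal/mol; this step, one of those counted, lies inside that span. For a further step of this class, the reaction energy at B3LYP-D3(BJ)/def2-TZVP is estimated as the one at B3LYP-D3(BJ)/def2-SVP plus 5.8 kcal/mol; 0.5 kcal/mol is the margin, as far as that span reaches from the median; the margin is on the shift between the two levels alone, not on how accurate either level is. On this step -46.1 kcal/mol plus 5.8 kcal/mol gives -40.3 kcal/mol, which is the value computed at B3LYP-D3(BJ)/def2-TZVP to the tenth; taken over unchanged, the value at B3LYP-D3(BJ)/def2-SVP would lie 5.8 kcal/mol from the one at B3LYP-D3(BJ)/def2-TZVP.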